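What does the barrier of this step come to in two kinds of calculation, and what do I allow for on a next step of its class?

Let us read the groups off the drawing: `C[C:6]1([CH3:4])C[N:2]1[CH3:3]>>C[C:6]1=[N+:2]([CH2-:3])C1.[CH4:4]`. The reactant, `[CH3:3][N:2]1C[C:6]1(C)[CH3:4]`, is an aziridine, a three-membered ring built from N2, C6 and one methylene carbon. The nitrogen N2 carries a single methyl group, and that group is C3 with its three hydrogens, of which H3 is the one that moves. Next to N2 in the ring, C6 carries two methyl groups, C4 and an unlabelled one, and it bears no hydrogen. A class means here the same pattern of bonds that form, break or change their order, between the same elements; its members are steps of two public data sets, computed anew.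

Now take the step itself, which turns one molecule into two. Follow H3 and C4, the two atoms that leave the ring system as one small molecule. The C3-H3 bond breaks, and the C6-C4 bond breaks in the same step. The C4-H3 bond forms, and this new bond turns the methyl group C4 into methane, `[CH4:4]`. The hydrogen H3 thus passes from the methyl group on nitrogen to the methyl group on the neighbouring ring carbon. At the saddle point, the reacting atoms C4, H3, C3, N2 and C6 form a ring of five atoms.

The other product is `[CH2-:3][N+:2]1=[C:6](C)C1`. In it the N2-C6 bond rises to a double bond, inside a three-membered ring that stays closed. N2 now bears a formal positive charge. C3 is a methylene end with a formal negative charge, and C6 bears the one remaining methyl group.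

The geometries come from B3LYP-D3(BJ)/def2-SVP; the barriers, electronic energies in the gas phase, count from the minimum at the reactant end of the path. Between M06-2X/def2-TZVP and ωB97M-V/def2-TZVP this step's barrier moves by +0.8 kcal/mol: from 98.5 kcal/mol to 99.3 kcal/mol. Among the 48 steps of its class computed alike the median move is +0.3 kcal/mol; between -0.4 kcal/mol and +1.1 kcal/mol lie eight of ten: this step lies inside that span. A small median move, +0.3 kcal/mol: what counts on a next step of this class computed alike is the allowance, 0.8 kcal/mol around the barrier at M06-2X/def2-TZVP with the median added: it held in eight of ten or more of these steps. On this step itself 98.5 kcal/mol with the median added gives 98.8 kcal/mol, 0.5 kcal/mol from the 99.3 kcal/mol at ωB97M-V/def2-TZVP: within that allowance; taken as it is, the barrier at M06-2X/def2-TZVP misses that at ωB97M-V/def2-TZVP by 0.8 kcal/mol; this step is one of the 48 steps counted.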